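`COC[C:6]#[N+:9][CH2-:1].C/[N:8]=[CH:5]/CC(F)(F)F`

Start with the two partners as drawn, and read them atom by atom. In the first partner a methoxymethyl group sits on C6, C6 is tied by a triple bond to N9, and N9 carries C1, a methylene end. The formal charges are plus on N9 and minus on C1. In the second partner, N8 bears a methyl group and a double bond to C5, and C5 bears one hydrogen and a trifluoroethyl group. C5 and N8 carry no formal charge. Here is the whole reaction, so that you can check each of those groups against its label: `COC[C:6]#[N+:9][CH2-:1].C/[N:8]=[CH:5]/CC(F)(F)F>>COC[C:6]1=[N:9][CH2:1][N:8](C)[C@@H:5]1CC(F)(F)F`

The step drawn here, read from left to right, is a 1,3-dipolar cycloaddition of a nitrile ylide to an imine.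

Now compare the two sides, label by label. In the product, C6 is bonded to C5, and C1 is bonded to N8. So C6-C5 forms and C1-N8 forms: these are the two new bonds. C5-N8 drops to a single bond, and C6-N9 drops to a double bond. N8 keeps its methyl group, C5 keeps its trifluoroethyl group, and the methoxymethyl group stays on C6. The formal charges on N9 and C1 are gone in the product as drawn. Count around the ring of the product and you reach five atoms.

What you need next is a way of counting. Unless something else is named, barriers are counted from the complex of the two partners and given in electronic energy, in the gas phase, at B3LYP-D3(BJ)/def2-SVP. For the bonds, bond orders are Wiberg bond orders in the IAO basis and charges are IAO charges.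

Now walk along the path from the reactant end, watching C6-C5 and C1-N8. The point at 2% of the stretch of the path in which the bonds change has an electronic energy at B3LYP-D3(BJ)/def2-SVP in the gas phase of 5.3 kcal/mol above the complex of the two partners, with 2.71 Å for C6-C5 (bond order 0.07), 2.89 Å for C1-N8 (0.04).

Where does the transition state lie? The transition state is reached at 47% of the stretch of the path in which the bonds change. How high is it? The calculation gives a barrier of 11.1 kcal/mol above the complex of the two partners, in electronic energy at B3LYP-D3(BJ)/def2-SVP in the gas phase. Beside that figure stands a barrier of 12.1 kcal/mol above the complex of the two partners, in electronic energy at ωB97M-V/def2-TZVP//B3LYP-D3(BJ)/def2-SVP in the gas phase.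

Is this transition state early or late? Early or late is judged here by the bond orders: on average the two forming bonds have come 28% of their way at the transition state (early under 40%, late over 60%), which makes it early; the place on the way, in per cent of the stretch, is a second measure.

Now return to C6-C5 and C1-N8 on the product side of the transition state. The point at 76% of the stretch of the path in which the bonds change has an electronic energy at B3LYP-D3(BJ)/def2-SVP in the gas phase of 5.9 kcal/mol below the complex of the two partners, with 2.01 Å for C6-C5 (bond order 0.69), 1.84 Å for C1-N8 (0.75). From the point at 76% of that stretch the energy has 42.6 kcal/mol yet to fall to the minimum at the product end of the path. For the step as a whole, the calculation gives a -48.5 kcal/mol reaction energy between the minima at the two ends of the path, in electronic energy at B3LYP-D3(BJ)/def2-SVP in the gas phase. This step's reaction energy is better taken from ωB97M-V/def2-TZVP, which on the same geometries gives -55.9 kcal/mol.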